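`O=C(C(F)(F)F)[C:1]#[N+:8][S-:5].C/[N:9]=[CH:6]/CC(F)F`

C1-N9 and S5-C6 are the bonds that have to be made in `O=C(C(F)(F)F)[C:1]#[N+:8][S-:5].C/[N:9]=[CH:6]/CC(F)F>>C[N:9]1[C:1](C(=O)C(F)(F)F)=[N:8][S:5][C@@H:6]1CC(F)F`, and the drawing shows none that breaks outright. Two drawn bonds change as well: the triple bond C1-N8 becomes a double bond, and N9-C6 drops to a single bond. As drawn, from left to right, this step is a 1,3-dipolar cycloaddition of a nitrile sulfide to an imine. Partner A is `O=C([C:1]#[N+:8][S-:5])C(F)(F)F`, which bears C1, S5 and N8, and partner B is `C/[N:9]=[CH:6]/CC(F)F`, which bears C6 and N9. N8 stands between C1 and S5 in partner A, and N9 and C6 are neighbours in partner B, so C1 has to meet N9 while S5 has to meet C6. C1 carries a carbonyl group that bears a trifluoromethyl group. N9 carries a methyl group, and C6 carries a hydrogen and a difluoroethyl chain. The product is a five-membered ring.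

What has to be known? Do the two new bonds grow at one pace? Which partner gives electrons? What does it cost to bring each partner into shape? And how high is the climb?

A sceptic begins by asking whether a true saddle point is in hand. The calculation locates one with a single imaginary frequency of 212i cm-1. Its structure has C1-N9 at 2.06 Å and S5-C6 at 3.06 Å at the transition state. The path closes with C1-N9 measuring 1.40 Å at the product end of the path and S5-C6 measuring 1.88 Å. Which motion carries the crossing of the saddle? Of the stretching of the two forming bonds in the imaginary mode, C1-N9 makes up 85%.

Distances alone leave open how far each bond has come, and that needs a definition. Here, bond orders are Wiberg bond orders in the IAO basis and charges are IAO charges, at B3LYP-D3(BJ)/def2-SVP. The bond order of C1-N9 at the transition state, 0.31, is larger than that of S5-C6, 0.11. Measured against the whole change, C1-N9 stands at 28% of its change in bond order at the transition state, and S5-C6 stands at 12% of its change in bond order. C1-N9 is further along than S5-C6 at the transition state. What of the two bonds that have to give way? The saddle point has a bond order of 2.08 for C1-N8 at the transition state and a bond order of 1.78 for N9-C6. Where, then, does this point lie between the two ends? The two forming bonds have made 20% of their change in bond order on average, and this is an early transition state.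

Now the electrons: which way do they travel? Partner B has given up 0.16 e of charge at the transition state. Do the frontier orbitals point the same way? The gap from the HOMO of partner A to the LUMO of partner B at B3LYP-D3(BJ)/def2-SVP, 6.7 eV, is larger than the gap from the HOMO of partner B to the LUMO of partner A at B3LYP-D3(BJ)/def2-SVP, 3.5 eV.

The remaining questions concern energy, and the convention needs stating. Barriers are counted from the complex of the two partners; unless something else is named they are given in electronic energy, in the gas phase, at ωB97X-D/def2-TZVP//B3LYP-D3(BJ)/def2-SVP. What does the bending cost each partner? The electronic distortion energy of partner A at B3LYP-D3(BJ)/def2-SVP in the gas phase, 12.0 kcal/mol, is larger than that of partner B, 1.0 kcal/mol. Set against that bending stands an electronic interaction energy of -18.4 kcal/mol between the two distorted partners at the transition state at B3LYP-D3(BJ)/def2-SVP in the gas phase.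

How high is the climb? The calculation gives a 10.7 kcal/mol barrier in electronic energy above the complex of the two partners at ωB97X-D/def2-TZVP//B3LYP-D3(BJ)/def2-SVP in the gas phase. And where does the step end? Its last figure is a -36.9 kcal/mol reaction energy in electronic energy between the minima at the two ends of the path at ωB97X-D/def2-TZVP//B3LYP-D3(BJ)/def2-SVP in the gas phase.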